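The reactant `C[C:7]1=[C:4](C)CO[CH:1]=[N:9]1` is a six-membered ring. C7 and C4 are joined by a double bond, and each of them carries a methyl group. C7 is also bonded to N9, which is doubly bonded to C1, a carbon that bears one hydrogen and the ring oxygen. A methylene group links that oxygen to C4. The four atoms C4, C7, N9 and C1 thus make up a chain of two double bonds joined through a single bond, with C4 and C1 as its ends. In the product `C[C:7]1=[N:9][CH:1]2OC[C:4]21C` the bond C4-C1 forms. C7-C4 drops to a single bond, C7-N9 rises to a double bond, and C1-N9 drops to a single bond. The reacting atoms close a ring of four, and the oxygen and the methylene group, with C1 and C4, make up a second ring of four, so the product is bicyclic and C4 bears four carbon substituents.

From the structures the forecaster reasoned that the closure would trade a conjugated ring for two small fused rings, and it reasoned that the product should therefore lie above the reactant in energy. The forecaster argued that the six-membered ring would resist the twisting of the two ends toward each other. To the forecaster the methyl groups should give no real help, and the barrier was expected to exceed that of an open-chain closure. The forecaster concluded that the transition state should be late, since it pictured the product as costly. It reasoned that the reorganisation would pass through one saddle point, so the path was expected to run in one stage.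

Two conventions come before the numbers: barriers are counted from the minimum at the reactant end of the path; unless something else is named they are given in electronic energy, in the gas phase, at B3LYP-D3(BJ)/def2-SVP. Further, by bond order is meant the Wiberg bond order in the IAO basis. The quantity to watch along the path is the distance between the two ends of the chain. At the top of the profile the calculation gives this state of the ring closure: 23% into the stretch of the path in which the bonds change, the electronic energy at B3LYP-D3(BJ)/def2-SVP in the gas phase stands at 65.5 kcal/mol above the minimum at the reactant end of the path; C4-C1 is 2.08 Å long (bond order 0.40). The climb from the reactant comes out as a barrier of 65.5 kcal/mol in electronic energy above the minimum at the reactant end of the path at B3LYP-D3(BJ)/def2-SVP in the gas phase. On the same geometries, the second method gives a barrier of 62.3 kcal/mol in electronic energy above the minimum at the reactant end of the path at ωB97M-V/def2-TZVP//B3LYP-D3(BJ)/def2-SVP in the gas phase. On the height of the barrier, the blind forecast of 55.0 kcal/mol for the barrier in electronic energy above the minimum at the reactant end of the path at B3LYP-D3(BJ)/def2-SVP in the gas phase came out 10.5 kcal/mol too low. On the position of the saddle point, the blind forecast that the transition state would be late does not hold: judged by how far the bond changes have come, the transition state is early. The next thing to look at is the same contact beyond the summit, where the calculation gives the following state: 48% into the stretch of the path in which the bonds change, the electronic energy at B3LYP-D3(BJ)/def2-SVP in the gas phase stands at 61.9 kcal/mol above the minimum at the reactant end of the path; C4-C1 is 1.88 Å long (bond order 0.68). On the shape of the path, the blind forecast that the path would run in one stage holds: the path has a single stage.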